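I start with the drawing and nothing else. Here is the step: `CCC[N:2]=[C:3]=NC.[O:8]=[CH:9][OH:6]>>CCC[NH:2]/[C:3](=N/C)[O:8][CH:9]=[O:6]`

N2 carries a propyl group and a double bond to C3. C3 is the middle carbon: it has a second double bond, to a nitrogen that carries a methyl group. On the other partner, C9 carries one hydrogen, the double bond to O8 and the single bond to O6. O6 carries H6. So H6 is the one hydrogen on oxygen, and O8 is the oxygen with no hydrogen.

The step drawn here, read from left to right, is an addition of a carboxylic acid to a carbodiimide over a ring of six, giving the O-acylisourea.

Now I list what must change. Two bonds form: N2-H6 and C3-O8. One bond breaks: O6-H6. N2-C3 drops to a single bond. C9-O6 rises to a double bond. O8-C9 drops to a single bond. So H6 moves from O6 to N2, and O8 ends up on C3. That is what the drawing tells me. For the rest I go to the calculation.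

I pin down terms before any number. The setting, unless another is named: electronic energy, B3LYP-D3(BJ)/def2-SVP, the gas phase, with a barrier measured from the complex of the two partners. The charges are IAO charges and the bond orders are of Wiberg's kind, in the IAO basis.

Where does the transition state lie? The transition state comes at 42% of the stretch of the path in which the bonds change. I look at H6 there, and at the gap between C3 and O8. At 42% of the stretch of the path in which the bonds change, the electronic energy at B3LYP-D3(BJ)/def2-SVP in the gas phase is 15.2 kcal/mol above the complex of the two partners, with N2-H6 at 1.11 Å (bond order 0.62), C3-O8 at 2.13 Å (0.22), O6-H6 at 1.45 Å (0.24). For the height of the climb, I note a barrier that comes to 15.2 kcal/mol in electronic energy above the complex of the two partners at B3LYP-D3(BJ)/def2-SVP in the gas phase. Right beside it I put a barrier that comes to 16.4 kcal/mol in electronic energy above the complex of the two partners at ωB97M-V/def2-TZVP//B3LYP-D3(BJ)/def2-SVP in the gas phase.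

The path has a single stage. Do the bonds change together or one after the other? Along the path O6-H6 and N2-H6 change together, and along the path N2-H6 changes before C3-O8.

I take the three drawn bonds one at a time: N2-H6, O6-H6, C3-O8. How far along the stretch does each one reach its midpoint? N2-H6 has made half of its change by 33% of the stretch of the path in which the bonds change. O6-H6 has made half of its change by 33% of that stretch. C3-O8 has made half of its change by 65% of that stretch.

How far have N2-H6, C3-O8 and O6-H6 come in bond order at the transition state? The three forming and breaking bonds have made 54% of their change in bond order at the transition state, on average: by that measure (under 40% early, over 60% late) it is central; where it lies on the way, in per cent of the stretch, is another measure. And at the saddle point itself, which bond is further along? N2-H6 is further along than C3-O8 at the transition state, and at the transition state, O6-H6 is further along than C3-O8.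

I go on to C3-O8, the new bond on O8, and to O6-H6, the bond that breaks. At 76% of the stretch of the path in which the bonds change, the electronic energy at B3LYP-D3(BJ)/def2-SVP in the gas phase is 9.9 kcal/mol above the complex of the two partners, with N2-H6 at 1.03 Å (bond order 0.78), C3-O8 at 1.74 Å (0.57), O6-H6 at 1.70 Å (0.10). At 76% of that stretch the path is not yet at its end: the energy there lies 13.5 kcal/mol above the minimum at the product end of the path. I end on a reaction energy of -3.6 kcal/mol in electronic energy between the minima at the two ends of the path at B3LYP-D3(BJ)/def2-SVP in the gas phase.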